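Look at `C/[N:9]=[N+:1](\C)[N-:4]C(=O)C(F)(F)F.c1cc([C:2]#[CH:8])co1>>C[N:9]1[N:1](C)[N:4](C(=O)C(F)(F)F)[C:2](c2ccoc2)=[CH:8]1` and ask what sits on the reacting atoms. N4 bears the trifluoroacetyl group and the formal negative charge. N1, in the middle of the chain, bears a methyl group and the formal positive charge, and N9 at the far end bears another methyl group. In the alkyne, C2 carries the furan ring and C8 carries a hydrogen. Which new bonds do you need? N9-C8 and N4-C2 close a ring of five atoms.

As drawn, from left to right, this step is a 1,3-dipolar cycloaddition of an azimine to an alkyne.

With no computer at hand, how high would you put the barrier? The forecaster reasoned that the trifluoroacetyl group would pull charge away from N4 and slow the addition. The forecaster expected the two methyl groups and the trifluoroacetyl group to get in the way of the approach. That should lift the barrier. And how far down should the product lie? The forecaster reasoned that two sigma bonds would replace two pi bonds and, mistakenly, that an aromatic ring would form, though the new ring is in fact a non-aromatic dihydrotriazole. It expected the lost conjugation at N4 to offset part of that gain.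

Now turn to the calculation. What follows is electronic energy at ωB97M-V/def2-TZVP on geometries from B3LYP-D3(BJ)/def2-SVP in the gas phase wherever nothing else is named, with each barrier counted from the separated molecules. So how high is the climb? The calculation arrives at a barrier in electronic energy above the separated molecules at ωB97M-V/def2-TZVP//B3LYP-D3(BJ)/def2-SVP in the gas phase that comes to 15.8 kcal/mol. The blind forecast of 22.0 kcal/mol for the barrier in electronic energy above the separated molecules at ωB97M-V/def2-TZVP//B3LYP-D3(BJ)/def2-SVP in the gas phase was 6.2 kcal/mol too high.

That is one number for this saddle point, and you can quote others. With zero-point energy included, the step has a barrier in electronic energy with zero-point energy above the separated molecules at ωB97M-V/def2-TZVP//B3LYP-D3(BJ)/def2-SVP in the gas phase that comes to 16.4 kcal/mol. Enthalpy comes next, with a barrier in enthalpy above the separated molecules at ωB97M-V/def2-TZVP//B3LYP-D3(BJ)/def2-SVP in the gas phase that comes to 16.0 kcal/mol.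

The free energy of activation is the free-energy gap between the saddle point and the separated molecules at a given temperature and standard state. What does it come to here? The step shows a barrier in free energy (harmonic, 1 atm) above the separated molecules at ωB97M-V/def2-TZVP//B3LYP-D3(BJ)/def2-SVP in the gas phase that comes to 30.1 kcal/mol. Treat the low modes the other way and you have a barrier in free energy (low modes after Grimme, 1 atm) above the separated molecules at ωB97M-V/def2-TZVP//B3LYP-D3(BJ)/def2-SVP in the gas phase that comes to 30.7 kcal/mol. The standard state comes last, with a barrier in free energy (harmonic, 1 M) above the separated molecules at ωB97M-V/def2-TZVP//B3LYP-D3(BJ)/def2-SVP in the gas phase that comes to 28.2 kcal/mol. Both choices at once give a barrier in free energy (low modes after Grimme, 1 M) above the separated molecules at ωB97M-V/def2-TZVP//B3LYP-D3(BJ)/def2-SVP in the gas phase that comes to 28.8 kcal/mol.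

Now keep the geometries and swap the level. The barrier in electronic energy above the separated molecules in the gas phase, always with the saddle point and the minima on both sides as optimised at B3LYP-D3(BJ)/def2-SVP, comes to 6.7 kcal/mol at B3LYP-D3(BJ)/def2-SVP, 11.0 kcal/mol at M06-2X/6-31G(d), 17.2 kcal/mol at ωB97X-D/def2-TZVP and 15.8 kcal/mol at ωB97M-V/def2-TZVP. How does each compare with the level that made the geometries? Set against B3LYP-D3(BJ)/def2-SVP, M06-2X/6-31G(d)//B3LYP-D3(BJ)/def2-SVP raises the barrier, counted from the separated molecules, by 4.3 kcal/mol, both in electronic energy in the gas phase. Likewise, set against B3LYP-D3(BJ)/def2-SVP, ωB97X-D/def2-TZVP//B3LYP-D3(BJ)/def2-SVP raises the barrier, counted from the separated molecules, by 10.4 kcal/mol, both in electronic energy in the gas phase.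

Where does the step lead? The path ends with a -54.8 kcal/mol reaction energy in electronic energy between the minima at the two ends of the path at ωB97M-V/def2-TZVP//B3LYP-D3(BJ)/def2-SVP in the gas phase. The cheaper level has a -55.1 kcal/mol reaction energy in electronic energy between the minima at the two ends of the path at B3LYP-D3(BJ)/def2-SVP in the gas phase. The step also shows a -60.9 kcal/mol reaction energy in electronic energy between the separate, relaxed molecules of the two sides at ωB97M-V/def2-TZVP//B3LYP-D3(BJ)/def2-SVP in the gas phase. The blind forecast of -52.0 kcal/mol for the reaction energy in electronic energy between the separate, relaxed molecules of the two sides at ωB97M-V/def2-TZVP//B3LYP-D3(BJ)/def2-SVP in the gas phase was 8.9 kcal/mol too high.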